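Study notes on one fragmentation, kept for later. What the forecaster could see: the structures, the bonds that change, the level, the medium. What it could not see: any number from the calculation. Start where it started, with the drawing: `COC(=O)[C:1]1=[C:9](c2ccc(Br)cc2)[C@H:8]2O[C@@H:2]1[CH:6]=[CH:4]2>>COC(=O)[C:1]#[C:9]c1ccc(Br)cc1.o1[cH:8][cH:4][cH:6][cH:2]1`. The step drawn here, read from left to right, is a retro-Diels-Alder loss of an alkyne from a 7-oxanorbornadiene to a furan.

Reading the reactant first. It is a bicycle with an oxygen bridge. C1 bears the methyl ester group and C9 bears the bromophenyl group. A double bond joins C1 and C9, and a second double bond joins C4 and C6. The bridge oxygen links the two bridgehead carbons, C2 and C8. C2 sits next to C1, and C8 sits next to C9. C8-C9 breaks and C2-C1 breaks. C8-C4 and C6-C2 rise to double bonds, C4-C6 drops to a single bond, and C1-C9 rises to a triple bond. The furan ring has five members, four carbons and the former bridge oxygen. The ester group and the bromophenyl group stay on the two ends of the triple bond.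

From these structures the forecaster worked toward a barrier, two lengths and the look of the transition state. The forecaster reasoned that opening the bridged ring and forming the aromatic furan should keep the barrier in check. The forecaster argued that the reverse reaction would start with furan bonding at the carbon beta to the ester group, which would be C9. It concluded that C8-C9 should stay the shorter of the two breaking bonds at the transition state, and that C2-C1 should stretch further. The forecaster concluded that the transition state should be central because both bonds would be stretched well past a single bond and neither would be gone.

Now the calculation, beginning with the shape of the path. Along the path the bonds change in one stage. The structure at the top of that path has a single imaginary frequency of 410i cm-1. In that motion, of the stretching of the two breaking bonds in the imaginary mode, C8-C9 makes up 39%.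

Take the bond at C9: the path has C8-C9 measuring 1.57 Å at the reactant end of the path, then C8-C9 measuring 2.33 Å at the transition state. The forecast of 2.10 Å for C8-C9 came out 0.23 Å too short.

Next comes C2-C1 measuring 1.55 Å at the reactant end of the path, and then C2-C1 measuring 2.10 Å at the transition state. The forecast of 2.25 Å for C2-C1 came out 0.15 Å too long, which counts as a hit. Side by side, C8-C9 at the transition state, 2.33 Å, is longer than C2-C1, 2.10 Å. The forecast that C8-C9 would stay the shorter breaking bond does not hold.

On to the electrons, where charges are IAO charges and bond orders are Wiberg bond orders in the IAO basis, at B3LYP-D3(BJ)/def2-SVP. The saddle point has C8-C9 with a bond order of 0.31 at the transition state and C2-C1 with a bond order of 0.39. Inside the ring that becomes furan, the optimised structure has C8-C4 with a bond order of 1.35, C6-C2 with a bond order of 1.31 and C4-C6 with a bond order of 1.52. The alkyne fragment shows C1-C9 with a bond order of 2.22.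

What about the charges on the atoms at the breaking bonds? The alkene carbons carry C1 with a charge of -0.08 e at the reactant end of the path and C9 with a charge of 0.04 e, and the saddle point has C1 with a charge of -0.13 e at the transition state and C9 with a charge of -0.03 e. The bridgehead carbons carry C8 with a charge of 0.08 e at the reactant end of the path and C2 with a charge of 0.08 e, and the saddle point has C8 with a charge of 0.05 e at the transition state and C2 with a charge of 0.06 e.

How far have the bonds come at the top? Bond by bond, C8-C9 has covered 67% of the way to its product bond order, and C2-C1 has covered 59% of the way to its product bond order. The two breaking bonds have made 63% of their change in bond order on average. The blind forecast that the transition state would be central does not hold: the transition state is late.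

That leaves the energies. What follows is enthalpy at M06-2X/def2-TZVP on geometries from B3LYP-D3(BJ)/def2-SVP in the gas phase wherever nothing else is named, with each barrier counted from the reactant at its lowest located minimum. The step as drawn carries a reaction energy of 12.3 kcal/mol in enthalpy between the separate, relaxed molecules of the two sides at M06-2X/def2-TZVP//B3LYP-D3(BJ)/def2-SVP in the gas phase. The climb comes out as a 35.6 kcal/mol barrier in enthalpy above the reactant at its lowest located minimum at M06-2X/def2-TZVP//B3LYP-D3(BJ)/def2-SVP in the gas phase. The blind forecast of 28.0 kcal/mol for the barrier in enthalpy above the reactant at its lowest located minimum at M06-2X/def2-TZVP//B3LYP-D3(BJ)/def2-SVP in the gas phase came out 7.6 kcal/mol too low.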